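In `C[C@:3](c1ccccc1)([CH2:4][CH:7]=[CH2:6])[CH:8]=[CH2:5]>>C/[C:3](c1ccccc1)=[CH:8]\[CH2:5][CH2:6][CH:7]=[CH2:4]`, C6-C5 has to be made and C4-C3 has to be broken. Look at the left side. C3 is a quaternary carbon with four different groups on it: a methyl group, a phenyl ring, a vinyl group made of C8 and C5, and an allyl group made of C4, C7 and C6. Walk along the chain from one alkene end to the other and you pass C5, C8, C3, C4, C7 and C6: two alkenes held apart by two saturated carbons, C3 and C4. A synthetic chemist reads that layout as a Cope rearrangement. The alkene ends C5 and C6 join, and the link in the middle of the chain goes. C8-C5 drops to a single bond, and so does C6-C7. C3-C8 rises to a double bond, and so does C7-C4. Reactant and product are isomers, with the same atoms rewired.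

Now the right side. C3 carries the methyl group and the phenyl ring and is double-bonded to C8. C8 is joined to C5, C5 to C6, C6 to C7, and C7 is double-bonded to C4, the new alkene end. C3 is a stereocentre on the left and an alkene carbon on the right. The new double bond is drawn with the methyl group on the same side as C5 and the phenyl ring across from it. At the saddle point the reacting atoms form a ring of six atoms, a chair. How high does that saddle point stand?

No structure was relaxed in a solvent: each number there rests on single points at the gas-phase geometries and is set against the gas phase; energies are electronic, at B3LYP-D3(BJ)/def2-SVP, the barrier counted from the minimum at the reactant end of the path; 0.5 kcal/mol or less counts as about the same. In the calculation, the rearrangement has a barrier of 28.4 kcal/mol in the gas phase. The phenyl ring and the methyl group stay attached to C3 from end to end. With the conductor-like model, acetonitrile raises the barrier by 0.1 kcal/mol; toluene raises it by 0.1 kcal/mol: both count as about the same as in the gas phase. With SMD, acetonitrile lowers the barrier by 0.3 kcal/mol; toluene lowers it by 0.4 kcal/mol: both count as about the same as in the gas phase. C5 and C6 are terminal alkene carbons in the reactant and two adjacent methylene carbons in the product. For each solvent the two continuum models, the conductor-like one and SMD, give barriers within 0.5 kcal/mol of each other. The charges are IAO charges. The labelled atoms as drawn are the chain carbons C5, C8, C3, C4, C7 and C6: at them C6-C5 forms, C4-C3 breaks, C3-C8 and C7-C4 rise to double bonds, and C8-C5 and C6-C7 drop to single bonds. At the transition state the labelled atoms bear about as much charge, signs aside, as at the reactant end of the path. In every 100 steps computed alike whose labelled atoms bear about as much charge, signs aside, at the transition state, acetonitrile in the conductor-like model lowers the barrier in 55, raises it in 12 and leaves it about the same in 33: this step belongs to the 33 with about the same barrier; in SMD acetonitrile leaves this step's barrier about the same. With the geometries unchanged, a better level, ωB97M-V/def2-TZVP, gives this step a gas-phase barrier of 36.1 kcal/mol.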